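What is the barrier of the step `C[C:3]1=[CH:4]CC[CH:8]=[CH:6]1.N#C[C:2]#[C:1]C#N>>C[C:3]1=[CH:6][C@@H:8]2CC[C@H:4]1[C:2](C#N)=[C:1]2C#N`, how does it stand among the steps of its class, and what allowance does a next step of that class need?

A methyl group sits on C3 of the ring in `C[C:3]1=[CH:4]CC[CH:8]=[CH:6]1`, next to C4, one end of the diene; a cyano group sits on each of C1 and C2, the two carbons of the triple bond in `N#CC#CC#N`. As drawn, from left to right, this step is a Diels-Alder reaction with an alkyne as the dienophile.

The ring of the diene holds six carbons: C4 and C3 share a double bond, C6 and C8 share another, and the single bond C3-C6 joins the two. C4, C6 and C8 each carry one hydrogen, and C3 carries none. Two methylene groups link C4 to C8 around the remainder of the ring. In the alkyne, neither C1 nor C2 carries a hydrogen.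

Two bonds form in this step: C4-C2 joins one end of the diene to one alkyne carbon, and C8-C1 joins the other end to the other alkyne carbon. C4-C3 drops to a single bond, C6-C8 drops to a single bond, C3-C6 rises to a double bond, and C2-C1 drops to a double bond.

The product `C[C:3]1=[CH:6][C@@H:8]2CC[C@H:4]1[C:2](C#N)=[C:1]2C#N` holds a new six-membered ring of C4, C3, C6, C8, C1 and C2, and the skeleton is bicyclic: C4 and C8 are the bridgeheads, each bearing its hydrogen, and three bridges link them: the two methylene groups, C3 and C6 with the methyl group on C3, and C2 and C1 with a cyano group on each.

Gas phase, electronic energies, barriers from the separated molecules; the geometries come from B3LYP-D3(BJ)/def2-SVP. At M06-2X/def2-TZVP this step's barrier is 13.3 kcal/mol, at ωB97M-V/def2-TZVP 13.1 kcal/mol: a move by -0.2 kcal/mol. Over 78 steps of the class, computed alike, that change has a median of +0.1 kcal/mol; its middle eight tenths run from -0.5 kcal/mol to +0.7 kcal/mol: this step lies inside that span. Between M06-2X/def2-TZVP and ωB97M-V/def2-TZVP the class's median move is small, +0.1 kcal/mol: on a next step of this class computed alike it is the allowance that counts: 0.6 kcal/mol around the barrier at M06-2X/def2-TZVP with the median added, as in eight of ten or more of these steps. This step's own sum, 13.4 kcal/mol, misses its barrier at ωB97M-V/def2-TZVP by 0.3 kcal/mol: within the allowance; without the median added the miss is 0.2 kcal/mol; this step is one of the 78 steps counted.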